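Start with what is drawn, and keep your eye on the reacting atoms: `Fc1ccc(-c2cc[n:9]cc2)cc1.C[C:5](=[O:2])[O:3][OH:4]>>Fc1ccc(-c2cc[n+:9]([O-:4])cc2)cc1.C[C:5]([OH:2])=[O:3]`. On the left, N9 is the ring nitrogen of a pyridine, and a fluorophenyl group sits on the ring carbon opposite N9. Now look at the partner. C5 carries a methyl group, a double bond to O2 and a single bond to O3; O3 is joined to O4, and O4 bears H4. Which bonds have to change? N9-O4 forms and H4-O2 forms, while O4-H4 breaks and O4-O3 breaks. Across the acid fragment, O3-C5 rises to a double bond and C5-O2 drops to a single bond.

As drawn, from left to right, this step is an oxidation of a pyridine at nitrogen to its N-oxide by a peracid.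

What would you expect from these structures alone? The forecaster reasoned that the acetyl group on O3 would make O4 electrophilic. It also reasoned that the oxygen-oxygen bond would be easy to cleave. The aryl ring and its fluorine were expected to roughly cancel, which would leave N9 about as nucleophilic as the nitrogen of a plain pyridine. The forecaster expected a barrier below that of the same reagent on a carbon-carbon double bond, because a nitrogen lone pair should be the better nucleophile. For the energy of the whole step, the forecaster reasoned that a weak oxygen-oxygen bond would be traded for a strong nitrogen-oxygen bond. It expected that gain to outweigh the cost of taking an oxygen atom from the peracid, so the step should run downhill.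

So how high is the barrier? Let us first fix the setting, unless another is named: electronic energy, ωB97M-V/def2-TZVP//B3LYP-D3(BJ)/def2-SVP, the gas phase, with a barrier measured from the separated molecules. The calculation arrives at a 22.7 kcal/mol barrier in electronic energy above the separated molecules at ωB97M-V/def2-TZVP//B3LYP-D3(BJ)/def2-SVP in the gas phase. The blind forecast of 16.0 kcal/mol for the barrier in electronic energy above the separated molecules at ωB97M-V/def2-TZVP//B3LYP-D3(BJ)/def2-SVP in the gas phase lies 6.7 kcal/mol under the calculated value.

Now you can walk from one kind of energy to the next. Take the zero-point correction first, which brings you to a 22.4 kcal/mol barrier in electronic energy with zero-point energy above the separated molecules at ωB97M-V/def2-TZVP//B3LYP-D3(BJ)/def2-SVP in the gas phase. Then comes a 22.5 kcal/mol barrier in enthalpy above the separated molecules at ωB97M-V/def2-TZVP//B3LYP-D3(BJ)/def2-SVP in the gas phase.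

What is the free energy of activation? It is the difference in Gibbs energy between the transition state and the starting molecules, with thermal and entropic terms included.

The harmonic treatment yields a 32.5 kcal/mol barrier in free energy (harmonic, 1 atm) above the separated molecules at ωB97M-V/def2-TZVP//B3LYP-D3(BJ)/def2-SVP in the gas phase. Changing the standard state brings a 30.6 kcal/mol barrier in free energy (harmonic, 1 M) above the separated molecules at ωB97M-V/def2-TZVP//B3LYP-D3(BJ)/def2-SVP in the gas phase. Treating the low modes differently gives you a 34.5 kcal/mol barrier in free energy (low modes after Grimme, 1 atm) above the separated molecules at ωB97M-V/def2-TZVP//B3LYP-D3(BJ)/def2-SVP in the gas phase. The last entry on your ladder is a 32.6 kcal/mol barrier in free energy (low modes after Grimme, 1 M) above the separated molecules at ωB97M-V/def2-TZVP//B3LYP-D3(BJ)/def2-SVP in the gas phase.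

And where does the step lead? The path ends with a -26.6 kcal/mol reaction energy in electronic energy between the minima at the two ends of the path at ωB97M-V/def2-TZVP//B3LYP-D3(BJ)/def2-SVP in the gas phase. The same path carries a -29.2 kcal/mol reaction energy in electronic energy between the minima at the two ends of the path at B3LYP-D3(BJ)/def2-SVP in the gas phase. The separated species show a -21.3 kcal/mol reaction energy in electronic energy between the separate, relaxed molecules of the two sides at ωB97M-V/def2-TZVP//B3LYP-D3(BJ)/def2-SVP in the gas phase. The blind forecast of -24.0 kcal/mol for the reaction energy in electronic energy between the separate, relaxed molecules of the two sides at ωB97M-V/def2-TZVP//B3LYP-D3(BJ)/def2-SVP in the gas phase lies 2.7 kcal/mol under the calculated value.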